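Two bonds have to be made in `FC(F)[C:9]#[N+:4][S-:5].C/[CH:1]=[N:8]/C>>C[C@H:1]1[C:9](C(F)F)=[N:4][S:5][N:8]1C`: C9-C1 and S5-N8. C9-C1 joins the carbon C9, which carries the difluoromethyl group, to the imine carbon C1, which carries a methyl group. S5-N8 joins the terminal sulfur, with its formal negative charge, to the imine nitrogen, which carries the other methyl group. No bond has to break outright, yet two are drawn with a changed multiplicity: C1-N8 drops to a single bond, and C9-N4, triple on the left, stands double on the right. The formal charges on N4 and S5 are gone in the product, a five-membered ring built from C1, C9, N4, S5 and N8. The step drawn here, read from left to right, is a 1,3-dipolar cycloaddition of a nitrile sulfide to an imine. This way round is computed here as a rival to the other one; whether partners of these two kinds take it in an experiment is not said here.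

The saddle point of this step and the minima on both sides were optimised at B3LYP-D3(BJ)/def2-SVP; every other level used for this step is a single point on those geometries. How high does the barrier come out at each level? What reaction energy does each level give? And by how much does each barrier differ from the one at the level of the optimisation? The level is B3LYP-D3(BJ)/def2-SVP in the gas phase and the energies are given in electronic energy, unless something else is named; a barrier is counted from the separated molecules. For this saddle point the calculation arrives at a barrier in electronic energy above the separated molecules at B3LYP-D3(BJ)/def2-SVP in the gas phase that comes to 6.7 kcal/mol. A change of basis set brings a barrier in electronic energy above the separated molecules at B3LYP-D3(BJ)/def2-TZVP//B3LYP-D3(BJ)/def2-SVP in the gas phase that comes to 10.4 kcal/mol. The next functional, on that basis set, delivers a barrier in electronic energy above the separated molecules at PBE0-D3(BJ)/def2-TZVP//B3LYP-D3(BJ)/def2-SVP in the gas phase that comes to 9.3 kcal/mol. With a different functional and a basis set of its own, the saddle point comes out with a barrier in electronic energy above the separated molecules at M06-2X/6-311+G(d,p)//B3LYP-D3(BJ)/def2-SVP in the gas phase that comes to 12.1 kcal/mol.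

Now the other end of the step, where the ring is closed. For the ring the calculation yields a reaction energy in electronic energy between the separate, relaxed molecules of the two sides at B3LYP-D3(BJ)/def2-SVP in the gas phase that comes to -36.5 kcal/mol. The change of basis set brings a reaction energy in electronic energy between the separate, relaxed molecules of the two sides at B3LYP-D3(BJ)/def2-TZVP//B3LYP-D3(BJ)/def2-SVP in the gas phase that comes to -34.2 kcal/mol. The next functional delivers a reaction energy in electronic energy between the separate, relaxed molecules of the two sides at PBE0-D3(BJ)/def2-TZVP//B3LYP-D3(BJ)/def2-SVP in the gas phase that comes to -44.0 kcal/mol. The last level in the series ends at a reaction energy in electronic energy between the separate, relaxed molecules of the two sides at M06-2X/6-311+G(d,p)//B3LYP-D3(BJ)/def2-SVP in the gas phase that comes to -41.6 kcal/mol.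

What remains is the size of each shift in the barrier, taken in the same order of levels. For the change of basis set, set against B3LYP-D3(BJ)/def2-SVP, B3LYP-D3(BJ)/def2-TZVP//B3LYP-D3(BJ)/def2-SVP raises the barrier, counted from the separated molecules, by 3.7 kcal/mol, both in electronic energy in the gas phase. With the second functional, set against B3LYP-D3(BJ)/def2-SVP, PBE0-D3(BJ)/def2-TZVP//B3LYP-D3(BJ)/def2-SVP raises the barrier, counted from the separated molecules, by 2.6 kcal/mol, both in electronic energy in the gas phase. For the last level of the series, set against B3LYP-D3(BJ)/def2-SVP, M06-2X/6-311+G(d,p)//B3LYP-D3(BJ)/def2-SVP raises the barrier, counted from the separated molecules, by 5.4 kcal/mol, both in electronic energy in the gas phase.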